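`c1cc([C:2](/[CH:8]=[CH:3]\[CH:4]=[CH2:7])=[CH2:9])ccn1>>c1cc([C:2]2=[CH:8][CH:3]=[CH:4][CH2:7][CH2:9]2)ccn1`

`OC[C:2](/[CH:8]=[CH:3]\[CH:4]=[CH2:7])=[CH2:9]>>OC[C:2]1=[CH:8][CH:3]=[CH:4][CH2:7][CH2:9]1`

One class holds both reactions shown: taken from left to right as drawn, either one is a 6 pi electrocyclic ring closure.

The single change between the two reactions is the group on C2: a 4-pyridyl group in the 4-pyridyl member, a hydroxymethyl group in the hydroxymethyl member. The 4-pyridyl group is bound to C2 through the ring carbon opposite its nitrogen, the hydroxymethyl group through its methylene carbon, which carries the hydroxyl oxygen. Each reaction has one molecule on either side, and the two molecules are isomers. On the left-hand side of each member stands an open-chain triene, its six chain carbons running C9, C2, C8, C3, C4, C7. On the right-hand side of each member stands a cyclohexadiene, with one carbocycle of six atoms. The ring closes through C7-C9, a new bond between the two chain ends. C2-C9, C3-C8 and C7-C4 each drop to a single bond. C8-C2 and C4-C3 each rise to a double bond. On both sides of both members the changed group stands on C2, an atom whose own bonds change, and C2 lies next to C9, one end of the new bond.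

For both members the reaction energy is taken between the reactant and the product, each at its lowest located minimum, right-hand side less left-hand side; the same structures, those optimised in the gas phase, are used in both media; the level B3LYP-D3(BJ)/def2-SVP and electronic energy are common to the four reaction energies; lower means further towards the negative; at 1.0 kcal/mol or less apart, two reaction energies are too close to call.

The 4-pyridyl member has a reaction energy of -22.1 kcal/mol in the gas phase, the hydroxymethyl member one of -20.1 kcal/mol: the 4-pyridyl member is lower in reaction energy by 2.0 kcal/mol.

In a conductor-like polarizable continuum model of toluene the 4-pyridyl member shows a reaction energy of -22.1 kcal/mol, the hydroxymethyl member one of -20.0 kcal/mol, so that the 4-pyridyl member lies 2.1 kcal/mol lower.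

The difference, the hydroxymethyl member's reaction energy less the 4-pyridyl member's, is what a formal exchange would cost or give: the hydroxymethyl member's reaction forwards together with the 4-pyridyl member's backwards.

The step from the gas phase to the conductor-like model of toluene changes the reaction energy of the 4-pyridyl member by 0.0 kcal/mol and that of the hydroxymethyl member by +0.1 kcal/mol; that takes the difference from +2.0 kcal/mol to +2.1 kcal/mol: a change of 0.1 kcal/mol.

The count for this class covers 108 pairs built from 88 reactions: signs aside, the median is 0.2 kcal/mol for a reaction energy's shift and 0.1 kcal/mol for a difference's change, and 0.3 kcal/mol bounds the change in eight pairs out of ten; a lower member can be named in the gas phase in 81 pairs: in the conductor-like model of toluene the same member is lower in 77, the other in none, and the call is too close in 4; this pair was itself counted.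

In the case of one more pair from this class, the difference in the gas phase is kept as the estimate in the conductor-like model of toluene, with 0.3 kcal/mol either way covering eight cases out of ten; in 77 of the 81 ranked pairs the lower member stays the same; the 0.1 kcal/mol of a difference compares with 0.2 kcal/mol for a reaction energy on its own: at least double; the accuracy of the continuum model is not what these counts test.

In this pair the difference changes by 0.1 kcal/mol, within the rule's 0.3 kcal/mol; in the gas phase as in the conductor-like model of toluene, the lower reaction energy belongs to the 4-pyridyl member.

How often such an estimate holds was counted on some computed cases of the class; for further cases it may hold less often.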